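Student: How high is the barrier for closing `[CH2:5]=[CH:7][CH:6]=[C:1]=[O:3]` to `[C-]1=[O+]CC=C1`, and what does that number depend on?

Tutor: Start with the ring of atoms in which the bonds change. At the saddle point the reacting atoms O3, C1, C6, C7 and C5 form a ring of five atoms. Now read the labelled structures, `[O:3]=[C:1]=[CH:6][CH:7]=[CH2:5]>>[O+:3]1=[C-:1][CH:6]=[CH:7][CH2:5]1`. In the reactant these five atoms make an open chain: O3 is doubly bonded to C1, C1 is doubly bonded to C6, C6 carries a single bond to C7, and C7 is doubly bonded to the methylene end C5. The two ends of the chain are O3 and C5. In the product they are joined, and C5-O3 forms as the one new bond. Inside the chain the drawn bonds change places. C6-C1 drops to a single bond. C6-C7 rises to a double bond. C7-C5 drops to a single bond. The product as drawn bears a positive formal charge on O3 and a negative one on C1, while the reactant is drawn with no formal charges at all.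

That leaves your question open. How high does the saddle point lie above the open chain? And how does the answer differ from one level of theory to another, when the structures themselves stay as they were optimised? Before any energy, the convention: what follows is electronic energy at B3LYP-D3(BJ)/def2-SVP in the gas phase wherever nothing else is named, with each barrier counted from the minimum at the reactant end of the path.

Going through the levels by name, keeping the structures of the saddle point and of the minima on both sides as B3LYP-D3(BJ)/def2-SVP gave them, the barrier in electronic energy above the minimum at the reactant end of the path in the gas phase is 54.5 kcal/mol at B3LYP-D3(BJ)/def2-SVP, 55.2 kcal/mol at B3LYP/def2-SVP and 60.7 kcal/mol at M06-2X/def2-TZVP. The second of these levels is the geometry's own with the dispersion term left out, and at B3LYP-D3(BJ)/def2-SVP, in electronic energy, the D3(BJ) dispersion term moves the barrier, counted from the minimum at the reactant end of the path, by 0.7 kcal/mol, which counts as about the same. For the third level, set against B3LYP-D3(BJ)/def2-SVP, M06-2X/def2-TZVP//B3LYP-D3(BJ)/def2-SVP raises the barrier, counted from the minimum at the reactant end of the path, by 6.2 kcal/mol, both in electronic energy in the gas phase.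

What about the energy of the closed product relative to the open chain? For the geometry's own level the calculation finds a reaction energy of 41.1 kcal/mol in electronic energy between the minima at the two ends of the path at B3LYP-D3(BJ)/def2-SVP in the gas phase. Next comes a reaction energy of 41.4 kcal/mol in electronic energy between the minima at the two ends of the path at B3LYP/def2-SVP//B3LYP-D3(BJ)/def2-SVP in the gas phase. The remaining single point yields a reaction energy of 37.9 kcal/mol in electronic energy between the minima at the two ends of the path at M06-2X/def2-TZVP//B3LYP-D3(BJ)/def2-SVP in the gas phase.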